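Which bonds have to be made here, and which have to go? Read the labels in `COC(=O)[N-:6][N+:7](C)=[CH2:9].Fc1cccc([C:1]#[CH:3])c1>>COC(=O)[N:6]1[N:7](C)[CH2:9][C:1](c2cccc(F)c2)=[CH:3]1`. The step drawn here, read from left to right, is a 1,3-dipolar cycloaddition of an azomethine imine to an alkyne. Two bonds are new on the right, C9-C1 and N6-C3. No bond breaks outright. C9-N7 drops to a single bond, and C1-C3 drops to a double bond.

What are you looking at on the left? The first molecule, `[CH2:9]=[N+:7](C)[N-:6]C(=O)OC`, is the azomethine imine. Its reacting chain has three atoms: N6 with a formal negative charge, N7 with a formal positive charge, and C9, a methylene end doubly bonded to N7. N6 carries a methoxycarbonyl group, and N7 carries a methyl group. The second molecule, `[CH:3]#[C:1]c1cccc(F)c1`, is a terminal alkyne. C3 is its end carbon and bears one hydrogen. C1 is its inner carbon and bears a benzene ring with a fluorine atom meta to the alkyne.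

And on the right? The product, `COC(=O)[N:6]1[CH:3]=[C:1](c2cccc(F)c2)[CH2:9][N:7]1C`, has one new five-membered ring, built from two nitrogens and three carbons. Going round it, you meet N6, N7, C9, C1 and C3, and then you are back at N6. The formal charges of N6 and N7 are gone. Which end of the alkyne meets which end of the dipole? As drawn, the carbon with the fluorinated ring meets the methylene end, and the carbon with the hydrogen meets the nitrogen with the methoxycarbonyl group.

The geometries come from B3LYP-D3(BJ)/def2-SVP and stay the same at both levels; electronic energies in the gas phase are used throughout; each reaction energy is taken between the separate, relaxed molecules of the two sides. For this step the calculation gives a reaction energy of -66.3 kcal/mol at B3LYP-D3(BJ)/def2-SVP and of -57.6 kcal/mol at B3LYP-D3(BJ)/def2-TZVP; that is a shift of +8.7 kcal/mol. Among the 448 steps counted for this class, the median shift is +9.2 kcal/mol, with eight of ten between +8.2 kcal/mol and +10.2 kcal/mol; this step is among those counted and lies inside that span. On a further step of the class, the class's rule gives that step's reaction energy at B3LYP-D3(BJ)/def2-TZVP as the one at B3LYP-D3(BJ)/def2-SVP plus 9.2 kcal/mol, give or take 1.0 kcal/mol, that span's farthest reach from its median; such a margin covers the move from one level to the other and says nothing of the error left at the second. Worked on this step, -66.3 kcal/mol plus 9.2 kcal/mol makes -57.1 kcal/mol; the calculation at B3LYP-D3(BJ)/def2-TZVP has -57.6 kcal/mol, 0.5 kcal/mol away, inside the margin; taken over unchanged, the value at B3LYP-D3(BJ)/def2-SVP would lie 8.7 kcal/mol from the one at B3LYP-D3(BJ)/def2-TZVP.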